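Which bonds have to be made and broken to get from the left side to the right side of `C[C:1](=O)[O:8]/[CH:2]=[CH:9]\[C:6](c1cccc([N+](=O)[O-])c1)=[O:7]>>C[C:1](=O)[O:7]/[C:6](c1cccc([N+](=O)[O-])c1)=[CH:9]\[CH:2]=[O:8]`?

O7-C1 has to be made and O8-C1 has to be broken: one bond forms and one breaks. The step drawn here, read from left to right, is a 1,5-shift of an acyl group between the two oxygens of an enol ester of a 1,3-dicarbonyl compound.

Start with the reactant. C1 is the carbonyl carbon of an acetyl group. It bears a methyl group and a doubly bonded oxygen without a label, and its third bond goes to O8. O8 is the ester oxygen, and it links C1 to C2. C2 carries one hydrogen and a double bond to C9, and C9 carries one hydrogen and a single bond to C6. That double bond is drawn cis, with O8 and C6 on the same side of it. C6 is a ketone carbon: it has a double bond to O7 and bears a phenyl ring, and a nitro group stands on that ring meta to C6. O7 has no bond to any atom but C6. Read along the chain, O8, C2, C9, C6 and O7 make five atoms, with the acetyl group on O8 at one end and the free carbonyl oxygen O7 at the other. The methyl group, the unlabelled oxygen on C1 and the nitrophenyl ring are drawn alike on both sides.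

Four further bonds change between the drawn structures. O7-C6 drops to a single bond, C6-C9 rises to a double bond, C9-C2 drops to a single bond, and C2-O8 rises to a double bond.

What is new in the product is an enol ester at C6 and an aldehyde at C2: O7 links C6 to the acetyl carbon C1, and O8 is the carbonyl oxygen of C2, which keeps its hydrogen.

B3LYP-D3(BJ)/def2-SVP for energies, geometries and harmonic frequencies alike, an ideal gas at 298.15 K and 1 atm; in this class one molecule passes through the saddle point, and barriers count from the reactant at its lowest located minimum. A Gibbs free energy of activation adds to the electronic barrier the changes in zero-point energy, thermal enthalpy and, times minus the temperature, entropy. A correction of +1.8 kcal/mol leads from 13.8 kcal/mol in electronic energy to 15.6 kcal/mol in free energy. The entropy term alone comes to +3.0 kcal/mol: a single molecule keeps its translation and nearly all its rotation on the way to the saddle point. In the 213 reactions counted for this class the median correction is +0.7 kcal/mol, four in five from -0.2 kcal/mol to +1.6 kcal/mol; here it lies over that range. Adding 0.7 kcal/mol to the electronic barrier of each of these reactions gave the one in free energy to within 0.9 kcal/mol in at least four cases in five: the margin to keep. This reaction's own sum, 14.5 kcal/mol, misses the computed 15.6 kcal/mol by 1.1 kcal/mol: outside the margin.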